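Question: which bonds have to be made and broken in `C1CC1[C@H:5]1[CH:4]=[CH:3][CH2:2][N:8]=[N:7]1>>C1CC1/[CH:5]=[CH:4]\[CH:3]=[CH2:2].[N:7]#[N:8]`?

The step drawn here, read from left to right, is a retro-Diels-Alder loss of dinitrogen from a 3,6-dihydropyridazine to a diene.

C5-N7 and C2-N8 are the two bonds that have to break, and no new pair of atoms becomes bonded. The reactant `[CH:3]1=[CH:4][C@H:5](C2CC2)[N:7]=[N:8][CH2:2]1` is a six-membered ring of C2, C3, C4, C5, N7 and N8, and C4-C3 and N8-N7 are its two double bonds. C2 is a methylene carbon bonded to N8. C5, bonded to N7, is a stereocentre bearing one hydrogen and a cyclopropyl group. N8-N7 rises to a triple bond, giving dinitrogen `N#N`. C4-C3 drops to a single bond. C5-C4 rises to a double bond, and C3-C2 rises to a double bond. The product `[CH2:2]=[CH:3]/[CH:4]=[CH:5]\C1CC1` is a diene with a methylene end at C2 and the cyclopropyl group on C5, and that group and C3 stand cis across C5-C4.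

Every barrier here is an electronic energy at B3LYP-D3(BJ)/def2-SVP; every structure stays as optimised in the gas phase; a solvent model changes the energy alone; a barrier is counted from the reactant at its lowest located minimum. This step's barrier stands at 11.4 kcal/mol in the gas phase and at 13.0 kcal/mol in a conductor-like polarizable continuum model of acetonitrile: a change of +1.6 kcal/mol. Taking the 345 counted steps of the class together, a median shift of +1.9 kcal/mol is found, and a span of +0.8 kcal/mol to +2.3 kcal/mol for eight of ten; this step belongs to those counted and lies within that span. When a further step of the class is taken up, add 1.9 kcal/mol to the value in the gas phase, and the result estimates that step's barrier in the conductor-like model of acetonitrile; the margin on that is 1.1 kcal/mol, the farthest that the span runs from its median; no error of a continuum model is in that margin, only the spread of the shift; with 1.1 kcal/mol of margin on 1.9 kcal/mol, eight cases of ten share the sign of the shift, while its size runs from +0.8 kcal/mol to +2.3 kcal/mol. Worked through for this step, 11.4 kcal/mol plus 1.9 kcal/mol equals 13.3 kcal/mol; computed in the conductor-like model of acetonitrile, the barrier is 13.0 kcal/mol, a distance of 0.3 kcal/mol, inside the margin; had nothing been added, 1.6 kcal/mol would lie between the two.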